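Exam question: which bonds change in `c1c(/[CH:3]=[CH:9]/C(=O)c2c(C)oc(C)c2)c2c(cccc2)[nH]1.[CH:5]1=[CH:7][CH:6]=[CH:2]C1>>Cc1cc(C([C@H:9]2[C@H:2]3C[C@@H:5]([C@@H:3]2c2c4c(cccc4)[nH]c2)[CH:7]=[CH:6]3)=O)c(o1)C`, what does the transition state look like, and how high is the barrier of this step?

C9 carries the ketone carbonyl, whose other side is joined to a dimethylfuran ring. C3, the other alkene carbon, carries an indole ring. Each of these alkene carbons also bears one hydrogen. In the cyclopentadiene, C5 and C2 are the ends of the diene, and each is bonded to the methylene carbon of the ring. C7 and C6 lie between them and bear one hydrogen each. The drawing shows a Diels-Alder reaction. C3-C5 and C9-C2 are the new bonds. C9-C3, C5-C7 and C6-C2 each drop to a single bond, and C7-C6 turns into a double bond.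

This leaves three questions. Do the two new bonds have equal lengths at the transition state? Which partner gives up charge? What is the barrier, and where does the step end? The origin of geometries and energies is a neural network potential, OrbMol v2. The potential aims to copy ωB97M-V with def2-TZVPD. A small network trained on similar steps at the potential's target DFT level corrected both geometries and energies.

Take the lengths. Of the forming bonds, C3-C5 at the saddle, 2.16 Å, is shorter than C9-C2, 2.26 Å. The product has C3-C5 measuring 1.57 Å in the path's last minimum and C9-C2 at 1.57 Å in the path's last minimum.

Next come the bond orders and charges: GFN2-xTB yielded both the charges and the Wiberg bond orders. The forming bonds carry a bond order of 0.33 for C3-C5 at the saddle point and a bond order of 0.28 for C9-C2. The bonds drawn double in the reactants carry a bond order of 1.41 for C9-C3, a bond order of 1.45 for C5-C7 and a bond order of 1.48 for C6-C2. The bond drawn single within the diene carries a bond order of 1.40 for C7-C6. As for the partners, the cyclopentadiene has given up electron density at the transition state, and the substrate has taken up electron density at the transition state.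

Now the energies: the zero is the complex of the two partners, in gas-phase electronic energy. The calculation yields an activation barrier of 19.4 kcal/mol. Computed for the step as a whole is an energy change of -19.6 kcal/mol between the two end minima. The start is one located arrangement of the partners, in one conformer, which need not be the lowest. The carbonyl group on the alkene lies away from the diene (exo), and the other approach is not told here.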